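Carbon monoxide wedging itself into a single bond: that, the forecaster thought, is what these structures ask for. I write them down before I go on. The reactants are `[C-:1]#[O+:8]` and `[H]/N=[CH:4]\[O:9]O`, and the product is `[H]/N=[CH:4]\[C:1](=[O:8])[O:9]O`. I read the changes off the drawings. C1-C4 forms. C1-O9 forms. C4-O9 breaks. C1, C4 and O9 make a ring of three atoms at the saddle point.

Now the forecaster's reasoning. The forecaster judged carbon monoxide to be a weak partner for such an insertion. It reasoned that the bond under attack should be a fairly strong one, held on an unsaturated carbon. The forecaster thought the neighbouring nitrogen could steady positive charge on the imine carbon, and it thought the hydroperoxy group would let the oxygen leave with some anionic character. Even so, an unassisted insertion between neutral molecules was expected to demand a lot of energy. The forecaster argued that the product should be the more stable side, but it thought the gain would be moderate. From that moderate gain the forecaster concluded that the transition state should be central. On the lengths, the forecaster held that the carbon of carbon monoxide would bind carbon sooner than oxygen. The new bond to oxygen was expected to be the longer of the two.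

I turn to the geometry. The calculation gives 1.63 Å for C1-C4 and 2.00 Å for C1-O9 and 1.84 Å for C4-O9 at the transition state. I need a convention for what comes next: by bond order is meant the Wiberg bond order in the IAO basis, by charge the IAO charge, at B3LYP-D3(BJ)/def2-SVP on the data set's geometries. In the triangle the calculation finds a bond order of 0.75 for C1-C4 at the transition state, a bond order of 0.36 for C1-O9 and a bond order of 0.38 for C4-O9. The carbon monoxide unit itself shows a bond order of 2.22 for C1-O8. How far has each bond come? By the calculation, C1-C4 stands at 79% of its change in bond order, and C1-O9 stands at 33% of its change in bond order. For the breaking bond, C4-O9 stands at 63% of its change in bond order. Over the whole triangle, the three forming and breaking bonds have made 58% of their change in bond order on average. Where does the charge sit? The calculation puts C1 with a charge of 0.36 e, C4 with a charge of 0.14 e and O9 with a charge of -0.30 e.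

Now I need energies, and I fix the terms: energies are given in electronic energy at B3LYP-D3/TZVP in the gas phase, unless something else is named, and a barrier is counted from the separate reactants, each as the data set optimised it on its own. The energies are the RGD1 data set's own, at B3LYP-D3/TZVP; the set assigned the saddle point to this reaction with a trained classifier and reports no path followed from it at a DFT level; bond orders and charges are ours, at B3LYP-D3(BJ)/def2-SVP on the data set's geometries. For the climb the calculation gives a 55.8 kcal/mol barrier in electronic energy at B3LYP-D3/TZVP in the gas phase (above the separate reactants, each as the data set optimised it on its own). Between the two sides it gives a reaction energy of -11.4 kcal/mol in electronic energy at B3LYP-D3/TZVP in the gas phase (between the molecules of the two sides, each as the data set optimised it on its own). For the way back it gives a 67.2 kcal/mol reverse barrier in electronic energy at B3LYP-D3/TZVP in the gas phase (above the product as the data set optimised it on its own).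

I go through the verdicts one at a time. On the height: the blind forecast of 42.0 kcal/mol for the barrier in electronic energy at B3LYP-D3/TZVP in the gas phase (above the separate reactants, each as the data set optimised it on its own) came out 13.8 kcal/mol too low. On the look of the saddle point: the blind forecast that the transition state would be central holds: the saddle point is central. On the new bond between the two carbons: the blind forecast of 1.95 Å for C1-C4 at the transition state came out 0.32 Å too long. On the new bond to oxygen: the forecast of 2.05 Å for C1-O9 came out 0.05 Å too long, which counts as a hit. A second calculation, at the more reliable ωB97M-V/def2-TZVP//B3LYP-D3(BJ)/def2-SVP and with each molecule at its lowest located minimum, gives this step a forward barrier of 63.9 kcal/mol.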